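Here is today's step: `C=[CH:5][CH:4]=[C:1]=N>>[H]/N=[CH:1]\[CH:4]=[C:5]=C`. What sits at the reacting atoms? C5 carries H5 and a methylene end, C1 carries a nitrogen, and C4, with its one hydrogen, stands between them. A carbon-hydrogen bond forms, a carbon-hydrogen bond breaks, a carbon-carbon single bond becomes a double bond and a carbon-carbon double bond becomes a single bond: this step and the other members of its class, steps that start from one molecule, taken from a public data set and computed anew, share this pattern of bonds. For the class it counts which bonds change and which of them share an atom, nothing else in the molecule; no member has more than 8 non-hydrogen atoms. Now take the reactant atom by atom. You have an open chain of five heavy atoms. The methylene end is double-bonded to C5, C5 is single-bonded to C4, and C4 is double-bonded to C1, which has another double bond to the nitrogen. That nitrogen bears one hydrogen, and C1 bears none. Which atom takes H5? C1 does: the C5-H5 bond breaks and the C1-H5 bond forms. C1 and C5 are not neighbours, as C4 lies between them. And what happens in the carbon chain? C4-C5 rises to a double bond, and C4-C1 drops to a single bond. At the saddle point, C1, C4, C5 and H5 form a ring of four atoms. What is new in the product? C1 now bears a hydrogen, the former H5, and C5 stands between two double bonds, one to C4 and one to the methylene carbon. The geometries come from B3LYP-D3(BJ)/def2-SVP; the barriers, electronic energies in the gas phase, count from the minimum at the reactant end of the path. Between M06-2X/def2-TZVP and ωB97M-V/def2-TZVP this step's barrier moves by -0.8 kcal/mol: from 77.7 kcal/mol to 76.9 kcal/mol. For that change the class's median is -1.3 kcal/mol over 194 steps computed alike; eight of ten lie between -1.9 kcal/mol and -0.7 kcal/mol; this step lies inside that span. The rule to carry over to a next step of this class computed alike: barrier at M06-2X/def2-TZVP plus the class's median gives the barrier at ωB97M-V/def2-TZVP, within 0.6 kcal/mol for eight of ten or more of the steps counted. Left as it stands, this step's 77.7 kcal/mol at M06-2X/def2-TZVP lies 0.8 kcal/mol from its barrier at ωB97M-V/def2-TZVP; once the median is added the distance is 0.5 kcal/mol (the sum: 76.4 kcal/mol): within the allowance. This step is itself among the 194 steps counted.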